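`C/[C:6](N)=[C:9](/C)C[CH:5]=O`

Take three bonds, C9-C5 and C6-H5 to be made and C5-H5 to be broken, in this reaction: `C/[C:6](N)=[C:9](/C)C[CH:5]=O>>C[CH:6](N)[C:9]1(C)C[C:5]1=O`. A carbon-carbon bond forms, a carbon-hydrogen bond forms, a carbon-hydrogen bond breaks and a carbon-carbon double bond becomes a single bond: this pattern the step shares with the other members of its class, steps that start from one molecule, all from a public data set, all recomputed at one level. In the steps of one class the same bonds change and the same ones share an atom; the members have at most 9 non-hydrogen atoms.

What is the reactant? It is one open chain of five carbons with a methyl branch, an aldehyde at one end and an amino group on a carbon-carbon double bond. What sits at the reacting atoms? C5 is the aldehyde carbon: it bears the doubly bonded oxygen, H5 and a methylene group, and that methylene links it to C9. C9 bears a methyl group and stands in the double bond to C6. C6 carries the amino group and the other methyl group.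

Now follow the hydrogen. C5-H5 breaks and C6-H5 forms, H5 going from the aldehyde carbon to C6. C9-C5 forms in the same step, and C6-C9 drops to a single bond. At the saddle point, C5, H5, C6 and C9 form a ring of four atoms.

What is new in the product? A three-membered ring of C9, the methylene carbon and C5 has closed, and the molecule is a cyclopropanone. C5 is its carbonyl carbon and bears no hydrogen. C9 now holds a methyl group and the side chain through C6, and C6 now bears the former H5.

Both barriers count from the minimum at the reactant end of the path, at B3LYP-D3(BJ)/def2-SVP, with geometries and harmonic frequencies of that level, as an ideal gas at 298.15 K and 1 atm; in this class one molecule passes through the saddle point. A free energy of activation holds more than the electronic barrier: the changes in zero-point energy and thermal enthalpy, and the entropy change times minus the temperature. In electronic energy the barrier is 67.3 kcal/mol, in free energy 66.2 kcal/mol: this step's correction comes to -1.1 kcal/mol. The class is counted over 53 steps: their median correction is -3.0 kcal/mol, and four in five of them fall between -4.1 kcal/mol and -1.1 kcal/mol; the step told here lies at the upper end of that range. With only the electronic barrier of a further step in hand: take off 3.0 kcal/mol, keep 1.9 kcal/mol as margin; at least four of five counted steps lay inside. Applied here the rule yields 64.3 kcal/mol, the calculation 66.2 kcal/mol; that leaves 1.9 kcal/mol, which is inside the margin.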